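`[H]/N=C(\N[NH:6][CH3:2])[N:3](C)N`

Two bonds concern you in this step, C2-N3 and C2-N6, and the drawing tells you which has to be made and which has to be broken: `[H]/N=C(\N[NH:6][CH3:2])[N:3](C)N>>[H]/N=C(\N[NH-:6])[N+:3](C)(N)[CH3:2]`. Its class: steps of two public data sets, computed anew, in which bonds between the same elements form, break and change their order in the same pattern.

Read the left side with me. What is the molecule? It is a single neutral open chain built around one central carbon, and that carbon carries three nitrogens. One of them is joined to it by a double bond and bears one hydrogen. The second is joined to it by a single bond, bears a hydrogen of its own and leads on to N6. The third is N3.

What sits on N6? It has that second nitrogen as a neighbour, one hydrogen and the methyl carbon C2. What sits on N3? It has the central carbon, a methyl group of its own and an amino group, three neighbours in all, and it bears no hydrogen directly. Walk along the backbone from N6 to N3 and you pass two atoms: the second nitrogen and the central carbon. Neither structure holds a ring.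

Now the right side. Which bonds change? Just these two: C2-N3 forms and C2-N6 breaks, and C2 keeps its three hydrogens. What is new in the product? N3 now bears two methyl groups, the amino group and the central carbon, four neighbours in all, with a formal positive charge. N6 now bears one hydrogen and its nitrogen neighbour, with a formal negative charge.

Both barriers are electronic energies in the gas phase, counted from the minimum at the reactant end of the path, on geometries from B3LYP-D3(BJ)/def2-SVP. 89.9 kcal/mol at M06-2X/def2-TZVP, 89.0 kcal/mol at ωB97M-V/def2-TZVP: this step's barrier moves by -0.9 kcal/mol between the two. That move has a median of -0.1 kcal/mol in its class (59 steps computed alike) and runs from -1.8 kcal/mol to +0.6 kcal/mol in eight of ten: this step lies inside that span. A small median move, -0.1 kcal/mol: what counts on a next step of this class computed alike is the allowance, 1.7 kcal/mol around the barrier at M06-2X/def2-TZVP with the median added: it held in eight of ten or more of these steps. For this step too the sum came within the allowance: 89.8 kcal/mol, 0.8 kcal/mol from its barrier at ωB97M-V/def2-TZVP; without the median added the miss is 0.9 kcal/mol; this step is one of the 59 steps counted.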